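Here is the step, and you begin with the groups on the reacting atoms: `C1CCC(/[N:2]=[CH:9]/[CH:4]=[N+:8]=[N-:7])C1>>C1CCC([n:2]2[n:7][n:8][cH:4][cH:9]2)C1`. The step drawn here, read from left to right, is a ring closure of an alpha-diazoimine to a 1,2,3-triazole. What sits on N2? A cyclopentyl ring, joined through one of its carbons, and N2 is the imine nitrogen, double-bonded to C9. What sits on C9? One hydrogen, and a single bond to C4, which also bears one hydrogen. C4 carries the diazo group: it is double-bonded to N8, the central nitrogen with the formal plus charge, and N8 is double-bonded to the terminal N7, with the formal minus charge. N2 and N7 are the two ends of this open chain of five atoms. Which bond is new? N2-N7 forms and closes the chain. N2-C9 and C4-N8 drop to single bonds, and C9-C4 rises to a double bond. What do you have now? A neutral five-membered ring of three nitrogens and two carbons, in which N2 bears the cyclopentyl ring, C9 and N7, and N7 sits between N2 and N8. Both barriers are electronic energies in the gas phase, counted from the reactant at its lowest located minimum, on geometries from B3LYP-D3(BJ)/def2-SVP. This step's barrier reads 7.0 kcal/mol at B3LYP-D3(BJ)/def2-SVP and 8.4 kcal/mol at B3LYP-D3(BJ)/def2-TZVP, a move by +1.4 kcal/mol. That move has a median of +1.1 kcal/mol in its class (92 steps computed alike) and runs from +0.6 kcal/mol to +1.3 kcal/mol in eight of ten: this step lies over the upper end of that span. The class's median added to the barrier at B3LYP-D3(BJ)/def2-SVP estimates the barrier at B3LYP-D3(BJ)/def2-TZVP for a next step computed alike, 0.5 kcal/mol being the allowance: it held in eight of ten or more of these steps. Taken as it is, this step's barrier at B3LYP-D3(BJ)/def2-SVP misses the one at B3LYP-D3(BJ)/def2-TZVP by 1.4 kcal/mol; the sum with the median is 8.1 kcal/mol, 0.3 kcal/mol the distance left: within the allowance; the allowance is the greater distance from the median to an end of the span, so a step past the end nearer the median may still lie within it. This step is one of the 92 steps counted.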